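Student: How close can someone get to the barrier and the stretched bonds of this step from the drawn structures alone?

Tutor: The forecaster had the drawing, with the changing bonds marked, and it had no number of the calculation. The drawing is this: `[CH2:2]([C@H:5]([O:7][C:3](C)=[O:4])CN(C)C)Oc1cc2c(CO[C@@H](C2=O)C)cc1OC>>O1Cc2cc(c(O/[CH:2]=[CH:5]\CN(C)C)cc2C(=O)[C@H]1C)OC.[O:7]=[C:3]([OH:4])C`

The drawing shows a loss of acetic acid from an acetate.

Read the structures. In the reactant C5 bears the acetate through O7, and C2 next to it bears the aryloxy oxygen and H2. Between the two sides C5-O7 and C2-H2 break and O4-H2 forms. C2-C5 turns into a double bond, O7-C3 turns into a double bond, and C3-O4 turns into a single bond.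

The forecaster reasoned that O4 would reach back and take H2 in a cyclic arrangement. It pictured a strongly polar transition state with partial cationic character on C5 and partial negative charge on the departing carboxylate. It reasoned that the secondary carbon would help to support this charge, while the electronegative atoms nearby should slightly disfavour it. It also thought that the aryloxy oxygen would make H2 a little more acidic and would give the new double bond some conjugative stabilisation. The forecaster judged that these effects would roughly cancel. It expected a barrier typical of a secondary acetate, with nothing in the gas phase to stabilise the charge separation. The forecaster expected an ion-pair-like C5-O7 stretched well beyond its normal length, and it expected moderate stretching of C2-H2.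

Now for the calculation.

Both energies and geometries were produced by a neural network potential named OrbMol v2. The potential was fitted to ωB97M-V with def2-TZVPD. The electronic energies were corrected by a small network trained on similar steps at the potential's target DFT level.

The measure is gas-phase electronic energy, from the reactant-side minimum.

Take the energy of the step. The climb comes out as a 51.6 kcal/mol barrier, and the blind guess of 47.0 kcal/mol for the barrier came out 4.6 kcal/mol too low. The balance of the step as drawn is a 9.3 kcal/mol reaction energy between the path's two minima, the products lying together as one complex. One starting conformer stands behind the barrier.

Next, the bonds themselves. On the acid side the geometry has an O4-H2 length of 1.34 Å in the transition structure, against O4-H2 at 0.98 Å at the path's end.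

GFN2-xTB gave the Wiberg bond orders.

The bond that forms shows an O4-H2 bond order of 0.34 at the saddle point. Around the acetate carbon the computation yields a C3-O4 bond order of 1.42 and an O7-C3 bond order of 1.48. The carbon backbone has a C2-C5 bond order of 1.35.

Two bonds remain, those that break. The one to the acetate shows a C5-O7 bond order of 0.29. Its length in the optimised reactant gives C5-O7 at 1.44 Å at the start of the path. Against that stands C5-O7 at 2.06 Å in the transition state. The guess of 2.15 Å for C5-O7 ended up 0.09 Å too long.

The bond to the hydrogen shows a C2-H2 bond order of 0.48. Its two lengths are C2-H2 at 1.09 Å at the path's start and C2-H2 at 1.29 Å at the saddle point. The guess of 1.30 Å for C2-H2 proved 0.01 Å too long. Zero-point energy is left out of the electronic energies, while a hydrogen moves in this step.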